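The bonds to break in `CO[C:2]1=[C:4](F)[CH2:1][O:8][C:9](=O)[CH2:7]1>>CO[C:2]([C:4](F)=[CH2:1])=[CH2:7].O=[C:9]=[O:8]` are C7-C9 and C1-O8, and the bonds to be made are the double bonds C7-C2, C4-C1 and O8-C9. The step drawn here, read from left to right, is a retro-hetero-Diels-Alder loss of carbon dioxide from a 3,6-dihydro-2-pyranone to a diene. The reactant is a six-membered ring of five carbons and one oxygen, running C2, C4, C1, O8, C9, C7. Its carbon-carbon double bond is C2-C4, with a methoxy group on C2 and a fluorine atom on C4. C1 and C7 each bear two hydrogens. C9 is the carbonyl carbon of the ester group, and O8 is its ring oxygen. On the product side, C2-C4 drops to a single bond, and the four carbons C7, C2, C4 and C1 make up the open-chain diene, with C7 and C1 as its two methylene ends. The other product is carbon dioxide, in which C9 is bonded to O8 and to the carbonyl oxygen of the reactant. Every barrier here is an electronic energy at B3LYP-D3(BJ)/def2-SVP; the structures are the gas-phase ones throughout, and a solvent model is laid on them in single-point calculations; every barrier is taken from the reactant at its lowest located minimum. For this step a barrier of 33.3 kcal/mol in the gas phase stands beside one of 27.5 kcal/mol in a conductor-like polarizable continuum model of acetonitrile; the shift with the change of medium is -5.8 kcal/mol. Taking the 493 counted steps of the class together, this change of medium moves the barrier by -2.4 kcal/mol in the median; -4.2 kcal/mol to -0.8 kcal/mol covers eight of ten steps; this step belongs to those counted and lies below that span. If a further step of this class is in question, to get the barrier in the conductor-like model of acetonitrile, take 2.4 kcal/mol off the one in the gas phase; the margin on that is 1.8 kcal/mol, the span's greatest distance from the median; the margin tells how well the one medium's barrier can stand in for the other's, nothing on the continuum model's accuracy; more than half of the median shift is margin here (1.8 kcal/mol of 2.4 kcal/mol): the direction carries to a further step, the size much less so. This step's barrier by the rule is 33.3 kcal/mol less 2.4 kcal/mol, which is 30.9 kcal/mol; in the conductor-like model of acetonitrile the calculation finds 27.5 kcal/mol; the two lie 3.4 kcal/mol apart, outside the margin; the barrier in the gas phase, left as it is, lies 5.8 kcal/mol from the value computed in the conductor-like model of acetonitrile.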